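The drawn structures come before any number: `[nH]1cc(-c2ccc3c(-c4cc5c(cccc5OCCNC([CH:8]=[CH2:7])=O)[nH]4)n[nH]c3c2)cn1.C1([C:5]#[N+:2][O-:9])CCCCC1>>n1[nH]cc(-c2cc3c(c(n[nH]3)-c3cc4c(OCCNC([C@@H:8]5[O:9][N:2]=[C:5]([CH2:7]5)C5CCCCC5)=O)cccc4[nH]3)cc2)c1`. In the substrate C8 carries the amide carbonyl and is doubly bonded to the terminal carbon C7. In the cyclohexyl nitrile oxide C5 carries the cyclohexyl ring and is triply bonded to N2, and N2 is bonded to O9, which bears the negative charge. In the product C7-C5 and C8-O9 are new bonds, C7-C8 is a single bond and C5-N2 is a double bond, and a ring holds C7, C8, C5, N2 and O9. The drawing shows a cycloaddition of a nitrile oxide to a terminal alkene.

What has to be known is how high the barrier stands and how long the two new bonds are at the saddle point. What can the structures offer on these questions? The forecaster was given the drawings, the changing bonds, the method and the questions, and no number. The forecaster reasoned that the amide carbonyl would polarise the alkene and lower its acceptor orbital. That should make the step easier than addition to a plain alkene. The forecaster judged that bending the dipole would cost considerable energy, and that early bonding and attractive contacts would repay only part of it. The forecaster inferred a barrier from these costs and gains. Both new bonds should be long at the saddle point. The forecaster reasoned that the carbon-carbon bond would be the shorter of them because the dipole carbon would overlap well with the terminal alkene carbon. The polarisation of the alkene should favour some asynchronicity as well.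

Which figures can test all this? OrbMol v2 (a neural network potential) provided coordinates and energies. The potential aims to copy ωB97M-V with def2-TZVPD. A small network taught on similar steps at the potential's target DFT level corrected geometries and energies alike. Values are gas-phase electronic energy, measured from the separate molecules.

How do the two sides compare? The computation finds a reaction energy that comes to -57.1 kcal/mol between the separate, relaxed molecules of the two sides. And how high does the barrier lie? This step has a 3.0 kcal/mol barrier. The blind guess of 11.0 kcal/mol for the barrier lies 8.0 kcal/mol over the calculated value. The path was followed from a single initial conformer.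

What do the bonds look like at the transition state? GFN2-xTB supplied both the charges and the Wiberg bond orders. The new bonds show a C7-C5 bond order of 0.29 in the transition state and a C8-O9 bond order of 0.18. Beside them stand a C7-C8 bond order of 1.65, a C5-N2 bond order of 2.10 and an N2-O9 bond order of 1.34.

Now the lengths. The product has C7-C5 of length 1.51 Å at the end of the path and C8-O9 at 1.44 Å at the product end of the path. The optimised transition state has C7-C5 measuring 2.12 Å. The guess of 2.24 Å for C7-C5 is 0.12 Å longer than the calculated value. The other new bond appears as C8-O9 at 2.30 Å at the saddle point. The forecast of 2.42 Å for C8-O9 is 0.12 Å longer than the calculated value.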